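I start from the drawing: `COC(=O)[N-:6][N+:1](C)=[CH2:2].CC(C)[C:8]#[CH:4]>>COC(=O)[N:6]1[N:1](C)[CH2:2][C:8](C(C)C)=[CH:4]1`

What sits on the reacting atoms? N6 carries a methoxycarbonyl group and a formal negative charge. Its neighbour N1 carries a methyl group and a formal positive charge. N1 is double-bonded to C2, a methylene end. In the alkyne, C8 carries an isopropyl group and C4 carries one hydrogen.

Now I compare the two sides. C2-C8 is a new bond. N6-C4 is a new bond. C2-N1 drops to a single bond. C8-C4 is drawn triple on the left and double on the right. N6, N1, C2, C8 and C4 make a five-membered ring in the product.

As drawn, from left to right, this step is a 1,3-dipolar cycloaddition of an azomethine imine to an alkyne.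

I have three questions. How high is the barrier? What is the energy of the whole step? How far do these numbers differ from level to level?

I fix the structures next. The saddle point and the minima on both sides were optimised at B3LYP-D3(BJ)/def2-SVP, in the gas phase. Every other level here is a single point on those geometries.

Unless something else is named, barriers are counted from the separated molecules and given in electronic energy, in the gas phase, at B3LYP-D3(BJ)/def2-SVP.

I begin with the geometry's own level. The calculation gives a 2.8 kcal/mol barrier above the separated molecules, in electronic energy at B3LYP-D3(BJ)/def2-SVP in the gas phase. For the whole step I write down a -67.9 kcal/mol reaction energy between the separate, relaxed molecules of the two sides, in electronic energy at B3LYP-D3(BJ)/def2-SVP in the gas phase.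

Now I hold the functional and change the basis set. The next level is B3LYP-D3(BJ)/6-31G(d). On those geometries it yields a 2.7 kcal/mol barrier above the separated molecules, in electronic energy at B3LYP-D3(BJ)/6-31G(d)//B3LYP-D3(BJ)/def2-SVP in the gas phase. The whole step comes out with a -67.4 kcal/mol reaction energy between the separate, relaxed molecules of the two sides, in electronic energy at B3LYP-D3(BJ)/6-31G(d)//B3LYP-D3(BJ)/def2-SVP in the gas phase. I note the shift: with B3LYP-D3(BJ)/def2-SVP as the reference, B3LYP-D3(BJ)/6-31G(d)//B3LYP-D3(BJ)/def2-SVP moves the barrier, counted from the separated molecules, by no more than 0.1 kcal/mol, in electronic energy in the gas phase: the two values count as about the same.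

One level remains, with another functional and another basis set: ωB97X-D/6-311+G(d,p). On the same geometries it yields a 7.7 kcal/mol barrier above the separated molecules, in electronic energy at ωB97X-D/6-311+G(d,p)//B3LYP-D3(BJ)/def2-SVP in the gas phase. For the whole step I now have a -67.5 kcal/mol reaction energy between the separate, relaxed molecules of the two sides, in electronic energy at ωB97X-D/6-311+G(d,p)//B3LYP-D3(BJ)/def2-SVP in the gas phase. I note this shift too: with B3LYP-D3(BJ)/def2-SVP as the reference, ωB97X-D/6-311+G(d,p)//B3LYP-D3(BJ)/def2-SVP gives a barrier, counted from the separated molecules, that is 4.9 kcal/mol higher, in electronic energy in the gas phase.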